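The bonds to be made and broken are read from the labelled atoms of `CC(C)(C)[C:7](=[CH2:6])[CH-:2][N+:8]#[C:4]C>>CC(C)(C)[C:7]1=[CH:2][N:8]=[C:4](C)[CH2:6]1`. The step drawn here, read from left to right, is a 1,5-electrocyclisation of a C-vinyl nitrile ylide. One new bond is drawn, C4-C6, and no bond breaks outright; the other drawn changes are changes of bond order between atoms that stay joined.

On the left stands `[CH2:6]=[C:7]([CH-:2][N+:8]#[C:4]C)C(C)(C)C`, an open chain with a positive formal charge on N8 and a negative formal charge on C2. Its two ends are the methylene carbon C6, double-bonded to C7, and the nitrile carbon C4, triple-bonded to N8. The new bond joins these two ends.

On the right stands `CC1=NC=C(C(C)(C)C)C1`. This product is a neutral five-membered ring holding one nitrogen atom, and both formal charges are gone from the drawing.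

C4-N8 drops from a triple to a double bond. C7-C6 drops to a single bond, and C2-C7 rises to a double bond.

At C4 sits a methyl group, and C6 gains this carbon as a new neighbour while keeping its two hydrogens, which makes C6 the saturated carbon of the ring. At C7 sits a tert-butyl group, and C2 carries one hydrogen.

Throughout this class one molecule becomes another; the two reaction energies told here are taken between the reactant and the product, each at its lowest located minimum, as the product side's energy less the reactant side's; everything here is at B3LYP-D3(BJ)/def2-SVP in the gas phase, the geometries and harmonic frequencies too. In electronic energy the reaction energy is -43.9 kcal/mol, with zero-point energy -42.1 kcal/mol: this step's correction comes to +1.8 kcal/mol. Zero-point energy is what vibrations hold even at absolute zero; no molecule is gained or lost here, so the correction reflects stiffer or softer vibrations, not more or fewer of them. Class aside, over 14,077 computed steps in which one molecule becomes another, none larger than 26 non-hydrogen atoms, the corrections centre on a median of 0.0 kcal/mol, with four in five between -0.9 kcal/mol and +1.8 kcal/mol; a step of an unknown class can go by its electronic reaction energy alone, give or take 1.8 kcal/mol. Set apart as this class, 99 counted steps show a median correction of +1.9 kcal/mol, with +1.6 kcal/mol to +2.1 kcal/mol for four in five; this step's own correction lies inside that range. The finer rule puts the reaction energy with zero-point energy of a further step of the class at its electronic reaction energy plus 1.9 kcal/mol, margin 0.3 kcal/mol (how far that range reaches from its median); what the margin covers is the correction's spread, not the error of a reaction energy. On this step the coarser rule adds nothing: -43.9 kcal/mol against -42.1 kcal/mol computed, 1.8 kcal/mol apart, inside the coarser rule's margin of 1.8 kcal/mol. The class's rule, worked likewise: -43.9 kcal/mol plus 1.9 kcal/mol gives -42.0 kcal/mol, 0.1 kcal/mol from the computed -42.1 kcal/mol, inside the class's margin of 0.3 kcal/mol; of the two the class's rule lands nearer. With the geometries unchanged, a better level, ωB97M-V/def2-TZVP, gives this step an electronic reaction energy of -52.4 kcal/mol.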